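Two bonds are at stake in this step, one to make and one to break: `c1c(cccc1)/[CH:4]=[C:3](\[O:2][CH2:1][CH:6]=[CH2:5])c1oc2c(c1C)c(cc(c2)-c1ccccc1)O>>c1(C)c2c(O)cc(cc2oc1[C:3](=[O:2])[C@H:4]([CH2:5][CH:6]=[CH2:1])c1ccccc1)-c1ccccc1`. Which are they? Read the labels and you can name them yourself: C5-C4 forms and C1-O2 breaks. The drawing asks for more than that. C3-C4 becomes single, O2-C3 becomes double, C6-C1 rises to a double bond, and C5-C6 becomes a single bond. As drawn, the step is a Claisen rearrangement of an allyl enol ether.

What sits on the reacting atoms? In the reactant, O2 joins C3 to C1, the methylene of an allyl group whose terminal carbon is C5. C3 carries the benzofuran ring. C4 carries a phenyl group and one hydrogen. In the product, C4 holds the phenyl group, a hydrogen and C5, and C1 is the terminal alkene carbon. So you have two questions to keep open: how far has each bond changed at the transition state, and how high is the barrier with a phenyl group on the carbon that gains the new bond?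

How long is each of the two bonds where it stands as a plain single bond? The optimised structures have C1-O2 at 1.44 Å at the path's reactant end and C5-C4 measuring 1.56 Å at the end of the path. Now the saddle point: how long are the forming and breaking bonds? The geometry carries lengths of 2.28 Å for C5-C4 and 1.93 Å for C1-O2 in the transition structure.

Lengths are one measure, and bond orders are another. Before those numbers, note that Wiberg bond orders were taken from GFN2-xTB. For the two bonds you named at the beginning, the calculation shows C5-C4 with a bond order of 0.29 at the transition state and C1-O2 with a bond order of 0.43. What about the enol ether part? There you find C3-C4 with a bond order of 1.37 and O2-C3 with a bond order of 1.36. And the allyl part? It shows C6-C1 with a bond order of 1.38 and C5-C6 with a bond order of 1.55.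

Now the energy, and for that you need the ground rules. Keep in mind that numbers mean gas-phase electronic energy, counted from the path's first minimum, except where stated. Energies and geometries rest on OrbMol v2, which is a neural network potential. How high is the climb, then? The step has a 25.3 kcal/mol barrier. And where does the step finish? The two sides are separated by a -17.9 kcal/mol reaction energy from the first minimum to the last. The path began from one starting conformer. The potential was fitted to ωB97M-V with def2-TZVPD. A shift fitted to DFT on similar steps lowered the energy of the saddle point by three tenths of a kcal/mol.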